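`C[C:1](=O)/[N:8]=[C:3]1/C(N)[CH2:5]1`

Student: How do I judge, from the drawing alone, how high the barrier of this rearrangement is and which of the two bonds at C5 has changed further at the saddle point?

Tutor: Let us set the problem properly. The reaction is `C[C:1](=O)/[N:8]=[C:3]1/C(N)[CH2:5]1>>C[C:1](=O)[CH2:5]C(N)[C:3]#[N:8]`. Wanted are the barrier of this step and a statement on C5-C3 and C5-C1 at the transition state. The convention: energies are given in electronic energy at B3LYP-D3/TZVP in the gas phase, unless something else is named, and a barrier is counted from the reactant as the data set optimised it on its own. Bond orders and charges are ours, at B3LYP-D3(BJ)/def2-SVP on the geometries of the RGD1 data set; the energies are that set's own, at B3LYP-D3/TZVP; the set assigned the saddle point to this reaction with a trained classifier, and it reports no path followed from it at a DFT level.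

Now the solution, beginning with the drawn structures. In the reactant, N8 carries the acetyl carbon C1 and is double-bonded to C3, which is one corner of a three-membered ring. The other two corners are the methylene carbon C5 and the carbon that bears the amino group. In the product the ring is gone. C5 is bonded to C1, and C3 and N8 make up a cyano group. So C5-C1 forms, while C5-C3 breaks and C1-N8 breaks. The four atoms C1, N8, C3 and C5 are the ones that change partners, and at the transition state they form a ring of four atoms.

How high is the barrier? The forecaster reasoned that opening the small ring and making a nitrile would both lower the cost. It thought that the tight four-membered array and the supposedly poor migrating ability of an acyl group would work against this, though the second premise is mistaken: acyl groups generally migrate readily. Weighing the two sides, the forecaster expected a barrier that could be overcome. The calculation gives a barrier of 52.9 kcal/mol in electronic energy at B3LYP-D3/TZVP in the gas phase (above the reactant as the data set optimised it on its own). On the barrier: the blind forecast of 31.0 kcal/mol for the barrier in electronic energy at B3LYP-D3/TZVP in the gas phase (above the reactant as the data set optimised it on its own) came out 21.9 kcal/mol too low. The forecaster also expected the product to be the lower side. For the two sides the calculation gives a reaction energy of -36.4 kcal/mol in electronic energy at B3LYP-D3/TZVP in the gas phase (between the molecules of the two sides, each as the data set optimised it on its own). The back reaction has a reverse barrier in electronic energy at B3LYP-D3/TZVP in the gas phase (above the product as the data set optimised it on its own) that comes to 89.3 kcal/mol.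

What does the four-membered ring look like at the saddle point? The forecaster expected C1-N8 to be stretched but not gone. It thought that the ring bond C5-C3 should be the more stretched of the two breaking bonds, since opening the ring would push that cleavage further. The calculated geometry has lengths of 2.28 Å for C5-C1 and 1.97 Å for C5-C3 and 1.76 Å for C1-N8 at the transition state. On the ring bond: the forecast of 2.05 Å for C5-C3 came out 0.08 Å too long, which counts as a hit. On the bond from nitrogen to the acetyl carbon: the forecast of 1.85 Å for C1-N8 came out 0.09 Å too long, which counts as a hit.

Lengths of different kinds of bond are awkward to set against one another, and bond orders help here. A word on their meaning: charges are IAO charges and bond orders are Wiberg bond orders in the IAO basis, at B3LYP-D3(BJ)/def2-SVP on the data set's geometries. The two bonds at C5 show a bond order of 0.34 for C5-C3 at the transition state and a bond order of 0.31 for C5-C1. The bond to nitrogen shows a bond order of 0.51 for C1-N8, and the growing cyano group shows a bond order of 2.25 for C3-N8. On how far each bond at C5 has come: C5-C3 has made 66% of its change in bond order, and C5-C1 has made 32% of its change in bond order. For the third bond, C1-N8 has made 55% of its change in bond order. On the two bonds at C5: at the transition state, C5-C1 is less advanced than C5-C3. On the position as a whole: the three forming and breaking bonds have made 51% of their change in bond order on average at the transition state, and the saddle point is central.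

Answer: a barrier of 52.9 kcal/mol in electronic energy at B3LYP-D3/TZVP in the gas phase (above the reactant as the data set optimised it on its own); C5-C3 further along than C5-C1 at the transition state.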